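The bonds to be broken in `C[C:7]1=[CH:9][CH2:3][S:4](=O)(=O)[CH2:2][CH:10]=[C:6]1c1ncco1>>C/[C:7]([CH:9]=[CH2:3])=[C:6](\c1ncco1)[CH:10]=[CH2:2].O=[S:4]=O` are C3-S4 and C2-S4. The step drawn here, read from left to right, is a cheletropic loss of sulfur dioxide from a 2,7-dihydrothiepine 1,1-dioxide to a hexa-1,3,5-triene whose middle double bond is cis along the chain. In the triene that forms, the chain runs cis through the middle double bond, so the two other groups on that bond, one of them a methyl group, stand cis to each other; whether the bond is labelled E or Z depends only on the priority ranks of its groups.

What is the molecule on the left? It is a seven-membered ring of six carbon atoms and one sulfur atom. Read round the ring from S4, the atoms run C3, C9, C7, C6, C10, C2 and back to S4. The sulfur atom S4 carries two doubly bonded oxygen atoms, and its two ring neighbours, C2 and C3, are methylene carbons. C9 and C10 each bear one hydrogen atom. C9 is double-bonded to C7, C10 is double-bonded to C6, and C7 and C6 are joined by a single bond.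

What sits on the ring beyond hydrogen? C7 carries a methyl group. C6 carries an oxazole ring, attached through the carbon that lies between its nitrogen and its oxygen. That substituent is a five-membered ring of one oxygen atom, one nitrogen atom and three carbon atoms.

What stands on the right? There are two molecules. One is sulfur dioxide, made up of S4 and its two oxygen atoms. The other is an open chain of six carbon atoms, running C2, C10, C6, C7, C9, C3, with the methyl group on C7, the oxazole ring on C6, and methylene ends at C2 and C3.

What becomes of the carbon-carbon bonds in that chain? C3-C9 rises to a double bond. C7-C6 rises to a double bond. C10-C2 rises to a double bond. C9-C7 drops to a single bond, and C6-C10 drops to a single bond.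

A reaction energy is the difference between the separate, relaxed molecules of the two sides; only the level of the energy changes: the geometries are those of B3LYP-D3(BJ)/def2-SVP; all energies are electronic energies in the gas phase. The reaction energy of this step is 18.9 kcal/mol at B3LYP-D3(BJ)/def2-SVP, 26.4 kcal/mol at ωB97M-V/def2-TZVP: the reaction energy shifts by +7.5 kcal/mol. In this class, with 137 steps counted, the same change of level shifts the reaction energy by +7.2 kcal/mol in the median, by +5.3 kcal/mol to +8.6 kcal/mol in eight of ten; among those counted, this step lies inside that span. Given a further step of the class, the class's rule gives its reaction energy at ωB97M-V/def2-TZVP as the one at B3LYP-D3(BJ)/def2-SVP plus 7.2 kcal/mol; the margin is 1.9 kcal/mol, as far as that span reaches from the median; that margin is on the change of level alone. Worked on this step, 18.9 kcal/mol plus 7.2 kcal/mol makes 26.1 kcal/mol; the value computed at ωB97M-V/def2-TZVP is 26.4 kcal/mol; the difference, 0.3 kcal/mol, is inside the margin.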